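`C[C@@H:8]1[CH:5]=[C:9](Oc2ccccc2)[CH2:1][C:2](=O)[O:4]1`

On the drawing, C9 carries a phenoxy group through its ether oxygen, and C8 carries a methyl group and one hydrogen. C5 has one hydrogen. C1 is a methylene carbon sitting between C9 and C2. C2 is the carbonyl carbon with its exocyclic oxygen, and O4 is the ring oxygen that joins C2 to C8.

The reactant is a cyclic ester with a six-membered ring. With labels it is `C[C@@H:8]1[CH:5]=[C:9](Oc2ccccc2)[CH2:1][C:2](=O)[O:4]1`. Walking round the ring from C8 gives C5, C9, C1, C2, O4 and back to C8. The ring double bond lies between C5 and C9, and C8 is the one stereocentre, drawn with a defined configuration. The phenyl ring of the phenoxy group and the methyl group have no labelled reacting atoms, so I can leave them as they are when I track the bonds.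

The whole step as drawn: `C[C@@H:8]1[CH:5]=[C:9](Oc2ccccc2)[CH2:1][C:2](=O)[O:4]1>>C/[CH:8]=[CH:5]\[C:9](Oc1ccccc1)=[CH2:1].O=[C:2]=[O:4]`. The ring comes apart at two places: C1-C2 breaks and C8-O4 breaks. No bond forms between atoms that were unbonded, and no hydrogen moves. C2 leaves with O4 and the exocyclic oxygen, and O4-C2 rises to a double bond, which gives carbon dioxide, `O=C=O`. Along the carbons left behind, C1-C9 rises to a double bond, C5-C8 rises to a double bond, and C9-C5 drops to a single bond.

The organic product is the diene `[CH2:1]=[C:9](/[CH:5]=[CH:8]\C)Oc1ccccc1`. The phenoxy group stays on C9, now an inner carbon of the diene, right next to the methylene end at C1. The methyl group stays on C8 at the other end of the diene. C8 is no longer a stereocentre, and the double bond between C5 and C8 is drawn in the (Z) form.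

As drawn, this reaction is a retro-hetero-Diels-Alder loss of carbon dioxide from a 3,6-dihydro-2-pyranone to a diene; a card of that class is counted over 55 such reactions that we have computed ourselves, each with a path that joins its two ends; all of them are computed here along the path that forms the new stereogenic double bond in the (Z) form, and start from a 3,6-dihydro-2-pyranone with groups at position 6 and on the double bond; of this reaction the same holds, and the card was counted without it. At ωB97M-V/def2-TZVP//B3LYP-D3(BJ)/def2-SVP in the gas phase, all energies are electronic; a barrier counts from the minimum at the reactant end of the path. The card's median barrier, 46.4 kcal/mol, serves as the estimate for this reaction; eight of ten of the card's barriers lie between 42.1 kcal/mol and 50.2 kcal/mol. As an estimate for a member left out, the median of the others has a mean absolute error of 2.9 kcal/mol; for 31% of the members it lies within two kcal/mol. For this reaction the calculation gives a barrier of 40.8 kcal/mol. Against the card's middle eight tenths this barrier lies under the span's lower end. At 5.6 kcal/mol too high, the estimate's miss is larger than the card's mean error of 2.9 kcal/mol. At the saddle point, C1-C2: between 1.72 Å and 1.79 Å in eight of ten of the card's reactions, 1.76 Å in their median, which is the estimate, 1.68 Å in the calculation, 0.08 Å apart; C8-O4: between 2.19 Å and 2.29 Å in eight of ten of the card's reactions, 2.25 Å in their median, which is the estimate, 2.27 Å in the calculation, 0.02 Å apart. The saddle point is central, judged by how far the bond changes have come.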